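In `O=[C:8]=[CH:9]Cl.O=[N+]([O-])c1cccc([CH:1]=[O:5])c1>>O=[N+]([O-])c1cccc([C@@H:1]2[C@@H:9](Cl)[C:8](=O)[O:5]2)c1`, C9-C1 and C8-O5 are the bonds you have to make, and you will find no pair of atoms that has to come apart outright. As drawn, from left to right, this step is a [2+2] cycloaddition of a ketene with a carbonyl compound to a beta-lactone.

What do you have on the left? Two molecules. The first is the ketene `O=[C:8]=[CH:9]Cl`: C8 is its central carbon, C9 its terminal carbon, and a chlorine stands on C9. The second is `[O:5]=[CH:1]c1cccc([N+](=O)[O-])c1`, an aromatic aldehyde, with C1 as the aldehyde carbon and O5 as the aldehyde oxygen. Its benzene ring carries a nitro group meta to C1.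

And on the right? One molecule, the beta-lactone `O=C1O[C@H](c2cccc([N+](=O)[O-])c2)[C@H]1Cl`. Its ring has four members.

Where do the new bonds go? C9-C1 forms between the terminal carbon of the ketene and the aldehyde carbon. C8-O5 forms between the central carbon of the ketene and the aldehyde oxygen. In the lactone, C8 is the carbonyl carbon and O5 the ring oxygen.

What is gone, if no atoms part company? Look at the double bonds. C9-C8 drops to a single bond, and C1-O5 drops to a single bond.

What sits at the reacting atoms? The chlorine on C9 and the nitrophenyl ring on C1 now stand on neighbouring ring atoms. Each of these two carbons is a stereocentre in the product, drawn with a defined configuration, and neither of them is one in the partners.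

Energies, geometries and harmonic frequencies alike come from B3LYP-D3(BJ)/def2-SVP, gas phase; in this class two molecules become one; both reaction energies are differences between the separate, relaxed molecules of the two sides, product side less reactant side; free energies are for ideal gases at 298.15 K, each species at 1 atm. This step's reaction energy is -33.1 kcal/mol in electronic energy and -16.3 kcal/mol in free energy: a correction of +16.8 kcal/mol. +13.5 kcal/mol is the entropy term by itself: two freely moving molecules have become one, which trades translation and rotation for vibration; the remaining +3.3 kcal/mol of the correction comes from zero-point energy and thermal enthalpy. Class aside, over 22,021 computed steps in which two molecules become one, none larger than 28 non-hydrogen atoms, the median correction is +18.1 kcal/mol, four in five from +16.1 kcal/mol to +19.7 kcal/mol; for a step whose class is not counted, that gives: electronic reaction energy plus 18.1 kcal/mol, margin 2.0 kcal/mol. That count is mostly of cycloadditions, though, and a whole class of any kind can lie outside its margin, often at about 15 kcal/mol. In this one class 383 steps are counted: median correction +18.2 kcal/mol, four fifths of them between +17.1 kcal/mol and +19.0 kcal/mol; this step's own correction lies under that range. With the class known, add 18.2 kcal/mol to a further step's electronic reaction energy to get the one in free energy, with a margin of 1.1 kcal/mol, as far as that range reaches from the median; both margins are on the correction between the two kinds of energy, neither on the level's own error. For this step the coarser estimate is -15.0 kcal/mol, the computed value -16.3 kcal/mol: 1.3 kcal/mol away, inside the coarser rule's margin of 2.0 kcal/mol. Worked with the class's median, -33.1 kcal/mol plus 18.2 kcal/mol comes to -14.9 kcal/mol, 1.4 kcal/mol from the computed -16.3 kcal/mol, outside the class's margin of 1.1 kcal/mol; here the coarser rule comes nearer.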